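Let us put on the board what the forecaster could see, and what not. It had the two drawn structures, the list of changing bonds, the level and the medium; it had no number of the calculation. The reaction is `C[C:5]1=[C:1](N)[N:8](O)[CH2:6]O1>>C[C@@:5]1(/[C:1](N)=[N:8]/O)O[CH2:6]1`.

We read the drawing ourselves. In the reactant `C[C:5]1=[C:1](N)[N:8](O)[CH2:6]O1` there is a ring of five atoms: C5, C1, N8, C6 and an oxygen. C5 carries a methyl group, C1 an amino group, N8 a hydroxyl group, and C6 is a methylene between N8 and the ring oxygen. In the product `C[C@:5]1(/[C:1](N)=[N:8]/O)[CH2:6]O1` there is a ring of three atoms: C5, C6 and that oxygen. C6-C5 forms. C6-N8 breaks. N8-C1 rises to a double bond, and C1-C5 drops to a single bond. The reacting atoms C5, C1, N8 and C6 make a ring of four atoms at the transition state.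

Now the forecast. The forecaster pictured a shift of the methylene carbon from one terminus of the three-atom fragment to the other, with the ring oxygen as a tether. It reasoned that C6 would be partly bonded to both termini at the saddle point. The forecaster thought that positive character on C6 would be steadied by the neighbouring oxygen, and that negative character at N8 would be steadied by the nitrogen and its hydroxyl group. The forecaster argued that the amino group on C1 would help the new double bond to nitrogen. Even so, it expected a costly shift, since a three-membered ring has to be made and a carbon-carbon double bond given up. For the geometry it expected the breaking bond to be stretched and the forming bond to be the longer of the two. The forecaster judged N8 to be the better leaving terminus. It concluded that the transition state should be central.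

Then the saddle point as calculated, lengths to begin with. We find 1.99 Å for C6-C5 and 2.38 Å for C6-N8 at the transition state. For the bond orders we need a convention: bond orders are Wiberg bond orders in the IAO basis and charges are IAO charges, at B3LYP-D3(BJ)/def2-SVP on the data set's geometries. The calculation gives a C6-C5 bond order of 0.48 at the transition state and a C6-N8 bond order of 0.23. Beside them stand an N8-C1 bond order of 1.52 and a C1-C5 bond order of 1.19. On how far each has come: C6-C5 has made 50% of its change in bond order, and C6-N8 has made 78% of its change in bond order. As a comparison of the two: C6-N8 is further along than C6-C5 at the transition state. For the pair as a whole, on average the two forming and breaking bonds stand at 64% of their change in bond order at the transition state. The charges on the three atoms of interest are a charge of -0.06 e on C6, a charge of -0.21 e on N8 and a charge of 0.10 e on C5.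

How high is it? For the energies, the level is B3LYP-D3/TZVP in the gas phase and the energies are given in electronic energy, unless something else is named; a barrier is counted from the reactant as the data set optimised it on its own. Bond orders and charges are ours, at B3LYP-D3(BJ)/def2-SVP on the geometries of the RGD1 data set; the energies are that set's own, at B3LYP-D3/TZVP; the set assigned the saddle point to this reaction with a trained classifier, and it reports no path followed from it at a DFT level. The calculation gives a barrier of 52.4 kcal/mol in electronic energy at B3LYP-D3/TZVP in the gas phase (above the reactant as the data set optimised it on its own). Between the two sides the calculation gives a reaction energy in electronic energy at B3LYP-D3/TZVP in the gas phase (between the molecules of the two sides, each as the data set optimised it on its own) that comes to -2.5 kcal/mol. For the way back the calculation gives a reverse barrier in electronic energy at B3LYP-D3/TZVP in the gas phase (above the product as the data set optimised it on its own) that comes to 55.0 kcal/mol.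

We go down the board item by item. On the forming bond: the blind forecast of 2.15 Å for C6-C5 at the transition state is 0.16 Å longer than the calculated value. On the breaking bond: the forecast of 2.05 Å for C6-N8 is 0.33 Å shorter than the calculated value. On the position of the saddle point: the blind forecast that the transition state would be central does not hold: the transition state is late. On the barrier: the blind forecast of 42.0 kcal/mol for the barrier in electronic energy at B3LYP-D3/TZVP in the gas phase (above the reactant as the data set optimised it on its own) lies 10.4 kcal/mol under the calculated value.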